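The one bond that has to break in `C[C@:3]1(C2OCCO2)[CH2:6][CH:1]=[N:7]1>>C/[C:3](C1OCCO1)=[N:7]/[CH:1]=[CH2:6]` is C6-C3, and no new bond joins two atoms that were apart. C6-C1 rises to a double bond. N7-C3 rises to a double bond as well, and C1-N7 drops to a single bond. The reactant `C[C@:3]1(C2OCCO2)[CH2:6][CH:1]=[N:7]1` is a four-membered ring of three carbons and one nitrogen. Its drawn double bond, C1-N7, lies across the ring from C6-C3. C3 carries a methyl group and a second ring with two oxygen atoms, and it keeps both groups in the open chain `C=C/N=C(/C)C1OCCO1`. The step drawn here, read from left to right, is a four-electron ring opening of a 1-azetine.

The saddle point and the minima on both sides were optimised at B3LYP-D3(BJ)/def2-SVP, and each of the three other levels is a single point on those geometries. The setting, unless another is named: electronic energy, B3LYP-D3(BJ)/def2-SVP, the gas phase, with a barrier measured from the reactant at its lowest located minimum. Two questions are open. How high does the saddle point lie above the reactant? By how much does that height differ from one level to the next?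

The shifts come first, one single-point level at a time. With B3LYP-D3(BJ)/def2-SVP as the reference, B3LYP/6-31G(d)//B3LYP-D3(BJ)/def2-SVP moves the barrier, counted from the reactant at its lowest located minimum, by no more than 0.7 kcal/mol, in electronic energy in the gas phase: the two values count as about the same. For the second single-point level, with B3LYP-D3(BJ)/def2-SVP as the reference, PBE0-D3(BJ)/def2-TZVP//B3LYP-D3(BJ)/def2-SVP moves the barrier, counted from the reactant at its lowest located minimum, by no more than 0.5 kcal/mol, in electronic energy in the gas phase: the two values count as about the same. For the third, with B3LYP-D3(BJ)/def2-SVP as the reference, ωB97X-D/6-311+G(d,p)//B3LYP-D3(BJ)/def2-SVP gives a barrier, counted from the reactant at its lowest located minimum, that is 3.5 kcal/mol higher, in electronic energy in the gas phase.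

Now the barriers themselves, in the same order, starting from the level of the optimised structures. The breaking of C6-C3 comes with a barrier of 34.6 kcal/mol in electronic energy above the reactant at its lowest located minimum at B3LYP-D3(BJ)/def2-SVP in the gas phase. The first single point gives a barrier of 33.9 kcal/mol in electronic energy above the reactant at its lowest located minimum at B3LYP/6-31G(d)//B3LYP-D3(BJ)/def2-SVP in the gas phase. The second gives a barrier of 35.1 kcal/mol in electronic energy above the reactant at its lowest located minimum at PBE0-D3(BJ)/def2-TZVP//B3LYP-D3(BJ)/def2-SVP in the gas phase. The third gives a barrier of 38.1 kcal/mol in electronic energy above the reactant at its lowest located minimum at ωB97X-D/6-311+G(d,p)//B3LYP-D3(BJ)/def2-SVP in the gas phase.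

What energy separates the four-membered ring from the open chain? The level of the optimised structures has a -4.8 kcal/mol reaction energy in electronic energy between the reactant and the product, each at its lowest located minimum at B3LYP-D3(BJ)/def2-SVP in the gas phase. The first single point gives a -5.0 kcal/mol reaction energy in electronic energy between the reactant and the product, each at its lowest located minimum at B3LYP/6-31G(d)//B3LYP-D3(BJ)/def2-SVP in the gas phase. From the second comes a -1.4 kcal/mol reaction energy in electronic energy between the reactant and the product, each at its lowest located minimum at PBE0-D3(BJ)/def2-TZVP//B3LYP-D3(BJ)/def2-SVP in the gas phase. The third gives a -0.3 kcal/mol reaction energy in electronic energy between the reactant and the product, each at its lowest located minimum at ωB97X-D/6-311+G(d,p)//B3LYP-D3(BJ)/def2-SVP in the gas phase.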